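Which bonds does the step `CC[C:1]#[N+:5][O-:7].COC[C:4]#[CH:3]>>CC[c:1]1[n:5][o:7][cH:3][c:4]1COC` make and break, and what figures and margin does the calculation give for it and for a further step of its class? As drawn, from left to right, this step is a 1,3-dipolar cycloaddition of a nitrile oxide to an alkyne.

The new bonds are C1-C4 and O7-C3, and no atom leaves either partner. On the left stands `CC[C:1]#[N+:5][O-:7]`, a nitrile oxide: C1 carries an ethyl group and is triple-bonded to N5, which has a formal positive charge, and N5 bears O7, which has a formal negative charge. Beside it stands `[CH:3]#[C:4]COC`, methyl propargyl ether, a terminal alkyne: C3 carries a hydrogen and is triple-bonded to C4, and C4 carries a methoxymethyl group. On the right stands one molecule, `CC[c:1]1[n:5][o:7][cH:3][c:4]1COC`, an isoxazole with a five-membered ring that runs C1, N5, O7, C3, C4 and closes through C1-C4. C1-N5 and C4-C3, triple on the left, are ring bonds here, and neither formal charge remains. The ethyl group on C1 and the methoxymethyl group on C4 stand on neighbouring ring carbons, and the hydrogen on C3 stands next to the ring oxygen O7.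

One set of geometries, optimised at B3LYP-D3(BJ)/def2-SVP, serves both levels; by reaction energy is meant the difference between the separate, relaxed molecules of the two sides; electronic energies in the gas phase are used throughout. This step's reaction energy is -76.1 kcal/mol at B3LYP/def2-SVP and -83.1 kcal/mol at B3LYP-D3(BJ)/def2-SVP, a shift of -7.0 kcal/mol. In this class, with 231 steps counted, shifts run from -8.5 kcal/mol to -5.4 kcal/mol in eight cases of ten, with a median of -7.0 kcal/mol; among those counted, this step lies inside that span. For a further step of this class, take 7.0 kcal/mol off its reaction energy at B3LYP/def2-SVP to estimate the one at B3LYP-D3(BJ)/def2-SVP, usually to within 1.6 kcal/mol (how far that span reaches from its median); the margin is on the shift between the two levels alone, not on how accurate either level is. Worked on this step, -76.1 kcal/mol less 7.0 kcal/mol makes -83.1 kcal/mol: the value at B3LYP-D3(BJ)/def2-SVP, to the tenth.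

How often such an estimate holds was counted on some computed cases of the class; for further cases it may hold less often.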